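`[H]/[N:5]=[C:1](/C)[CH2:8][CH:9](O)[NH2:6]`

On seeing the structures, the forecaster pictured a ring: we would expect the six reacting atoms N5, C1, C8, C9, N6 and H6 to close into a cycle at the saddle point. Let us draw what anyone can read off the board. The reactant is `[H]/[N:5]=[C:1](/C)[CH2:8][CH:9](O)[NH2:6]`. An imine nitrogen, N5, is doubly bonded to C1, which carries a methyl group. C1 is joined to the methylene carbon C8, and C8 to C9, which bears a hydroxyl group and the amino nitrogen N6 with its hydrogen H6. The products are `[H]/[N:6]=[CH:9]/O` and `C[C:1]([NH2:5])=[CH2:8]`. Reading across the arrow, C9-C8 breaks, N6-H6 breaks, and N5-H6 forms. Meanwhile C9-N6 rises to a double bond, C8-C1 rises to a double bond, and C1-N5 drops to a single bond.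

Now the reasoning toward numbers. The forecaster reasoned that the hydrogen shift would be the cheap part of the event. It thought that the cost should lie mainly in cleaving a carbon-carbon single bond into two closed-shell fragments. The forecaster judged that the products would lie above the reactant in energy, so that the saddle point should be reached with the carbon-carbon bond already stretched a good way. The hydroxyl group was expected to help that cleavage through the lone pairs on its oxygen. From this the forecaster expected a demanding barrier. For the hydrogen, the forecaster pictured H6 roughly midway between the two nitrogens, with the bond to N6 extended. The transition state as a whole was guessed to be central.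

What does the geometry look like? At the saddle point the calculation gives N5-H6 at 1.39 Å and N6-H6 at 1.23 Å and C9-C8 at 2.32 Å at the transition state. For reference, we start from N6-H6 measuring 1.02 Å at the reactant end of the path and C9-C8 measuring 1.55 Å. On the position of the hydrogen between its two nitrogens, N6-H6 at the transition state, 1.23 Å, is shorter than N5-H6, 1.39 Å.

How far has each bond come? A word on definitions before we go on: charges are IAO charges and bond orders are Wiberg bond orders in the IAO basis, at B3LYP-D3(BJ)/def2-SVP. By that count, C9-C8 has made 67% of its change in bond order at the transition state, while N6-H6 has made 43% of its change in bond order and N5-H6 has made 40% of its change in bond order. For the two breaking bonds, at the transition state, C9-C8 is further along than N6-H6. For the two bonds to hydrogen, at the transition state, N6-H6 and N5-H6 are about equally far along. Around the rest of the ring the calculation gives a bond order of 1.43 for C9-N6 at the transition state, a bond order of 1.49 for C8-C1 and a bond order of 1.37 for C1-N5. As for the profile, the path runs in one stage. Over the whole event, on average the three forming and breaking bonds stand at 50% of their change in bond order at the transition state.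

Now we need energies, and a convention for them: unless something else is named, an energy here is an electronic energy at ωB97M-V/def2-TZVP on geometries from B3LYP-D3(BJ)/def2-SVP in the gas phase, and a barrier is counted from the minimum at the reactant end of the path. The calculation gives a 46.1 kcal/mol barrier in electronic energy above the minimum at the reactant end of the path at ωB97M-V/def2-TZVP//B3LYP-D3(BJ)/def2-SVP in the gas phase. For the fragmentation as a whole it gives a reaction energy of 10.1 kcal/mol in electronic energy between the minima at the two ends of the path at ωB97M-V/def2-TZVP//B3LYP-D3(BJ)/def2-SVP in the gas phase.

Let us go through the guesses one at a time. On the place of the saddle point along the path, the blind forecast that the transition state would be central holds: the transition state is central. On the bond from the amino nitrogen to its hydrogen, the blind forecast of 1.30 Å for N6-H6 at the transition state came out 0.07 Å too long, which counts as a hit. On the carbon-carbon bond, the forecast of 2.15 Å for C9-C8 came out 0.17 Å too short. On the height of the climb, the blind forecast of 43.0 kcal/mol for the barrier in electronic energy above the minimum at the reactant end of the path at ωB97M-V/def2-TZVP//B3LYP-D3(BJ)/def2-SVP in the gas phase came out 3.1 kcal/mol too low.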